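The structures as drawn put a cyano group on one reacting carbon, an ester group on a second and two methyl groups on a third: `N#C[C:3]#[N+:8][O-:7].COC(=O)[CH:2]=[C:4](C)C>>COC(=O)[C@@H:2]1[O:7][N:8]=[C:3](C#N)[C:4]1(C)C`. As drawn, from left to right, this step is a 1,3-dipolar cycloaddition of a nitrile oxide to an alkene.

The first molecule, `N#C[C:3]#[N+:8][O-:7]`, is an open chain of five heavy atoms: the nitrogen and carbon of the cyano group, then C3, N8 and O7. C3 carries the cyano group and is joined to N8 by a triple bond. N8 bears a formal positive charge, and O7, attached to N8 by a single bond, bears a formal negative charge. C3 and O7 are the two ends of the reacting three-atom unit.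

The second molecule, `COC(=O)[CH:2]=[C:4](C)C`, is a methyl ester whose carbonyl carbon is attached to C2. C2 carries one hydrogen and is joined by a double bond to C4, and C4 carries two methyl groups and no hydrogen. The two alkene carbons therefore differ in what they bear.

The labels pair the ends of the two units: C3 goes with C4, and O7 goes with C2. The carbon with the cyano group thus meets the carbon with the two methyl groups, and the oxygen meets the carbon with the ester group. C3-C4 forms and O7-C2 forms. In the same step C3-N8 drops to a double bond and C4-C2 drops to a single bond.

The product, `COC(=O)[C@@H:2]1[O:7][N:8]=[C:3](C#N)[C:4]1(C)C`, holds a new ring of five atoms, C2, O7, N8, C3 and C4, and N8 and O7 now carry no formal charge. C3 now bears the cyano group and a double bond to N8, C4 bears its two methyl groups and two ring bonds, and C2, with its hydrogen, ester group, O7 and C4, is a stereocentre drawn in one configuration.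

B3LYP-D3(BJ)/def2-SVP for energies, geometries and harmonic frequencies alike, ideal gases at 298.15 K and 1 atm each; in this class two molecules meet at the saddle point, and barriers count from the separated molecules. From electronic to Gibbs free energy a barrier adds three changes: zero-point energy, thermal enthalpy, and entropy times minus the temperature. The barrier goes from 11.3 kcal/mol in electronic energy to 23.2 kcal/mol in free energy: by +11.9 kcal/mol. By itself the entropy term is +12.2 kcal/mol: two molecules that moved freely are one unit at the saddle point, and that motion is now vibration. Four in five of 1,460 counted reactions of the class show a correction from +11.6 kcal/mol to +14.5 kcal/mol, median +13.2 kcal/mol; here it lies inside that range. Among these reactions a correction of +13.2 kcal/mol brought the electronic barrier to the one in free energy, within a margin of 1.6 kcal/mol, in at least four cases in five. For this reaction the sum is 24.5 kcal/mol, the computed barrier 23.2 kcal/mol: a gap of 1.3 kcal/mol, inside the margin.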